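In `N#CC[B:2](CC#N)[CH:3]1[CH:4]=[CH:6][CH:1]=[CH:7]1>>N#CC[B:2](CC#N)[CH:4]1[CH:3]=[CH:7][CH:1]=[CH:6]1`, the boron atom B2 carries two cyanomethyl groups, and its third bond runs to C3, a ring carbon that also bears one hydrogen. C3 is the one saturated carbon of a five-membered ring, and its ring neighbours are C4 and C7. The step drawn here, read from left to right, is a [1,5]-sigmatropic shift of a boryl group around a cyclopentadiene ring. The molecules on the two sides of this step are the same, though atoms have changed places: the step is degenerate. The reactant's ring holds the double bonds C4-C6 and C1-C7, linked by the single bond C6-C1. C4, next to C3, bears one hydrogen and no other group. B2-C4 forms and B2-C3 breaks, so boron passes to the adjacent ring carbon. C3-C7 rises to a double bond. C6-C1 rises to a double bond. C4-C6 drops to a single bond. C1-C7 drops to a single bond. In the product, C4 is the saturated ring carbon, bearing B2 and one hydrogen, and C3 bears one hydrogen and stands in a double bond to C7. Electronic energies in the gas phase, barriers from the reactant at its lowest located minimum; both levels on geometries from B3LYP-D3(BJ)/def2-SVP. From M06-2X/def2-TZVP to ωB97M-V/def2-TZVP this step's barrier goes from 0.5 kcal/mol to 1.4 kcal/mol: by +0.9 kcal/mol. Among the 92 steps of its class computed alike the median move is +0.9 kcal/mol; between +0.1 kcal/mol and +1.4 kcal/mol lie eight of ten: this step lies inside that span. Take what M06-2X/def2-TZVP gives for the barrier of a next step computed alike, add the class's median, and the result estimates the ωB97M-V/def2-TZVP barrier within an allowance of 0.8 kcal/mol: it held in eight of ten or more of these steps. By themselves this step's two barriers differ by 0.9 kcal/mol; the median puts the sum at 1.4 kcal/mol, a distance of 0.0 kcal/mol: within the allowance. The 92 steps counted do not include this step.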